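Start with what sits on and next to the reacting atoms in this reaction, drawn here with its labels: `C/[N:3]=[C:1](\c1ccc(-c2ccc(Br)cc2)cc1)[N:8]=[N+:7]=[N-:2]>>C[n:3]1[c:1](-c2ccc(-c3ccc(Br)cc3)cc2)[n:8][n:7][n:2]1`. As drawn, from left to right, this step is an azide-tetrazole ring closure.

What do you see on the left? Look at C1, a carbon with three partners. One is N3, joined to C1 by a double bond and carrying a methyl group. The second is N8, the nitrogen through which an azide group, the chain N8, N7, N2, is attached to C1. The third is a benzene ring, and para to C1 that ring carries a second benzene ring, which has a bromine atom para to the link between the two rings. And the formal charges? In the azide chain, N7 carries a plus and N2 a minus, and the molecule as a whole is neutral. N2, the terminal nitrogen, has N7 as its one partner.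

What do you see on the right? You see a tetrazole ring, five-membered, of four nitrogens and one carbon, in the order N3, C1, N8, N7, N2, and it carries no formal charges. Which bond is new? N3-N2 forms, and that one bond closes the ring. Which bonds are gone? No bond breaks as drawn. Write the ring with alternating single and double bonds, and you can read off three more changes. N3-C1 drops to a single bond, C1-N8 rises to a double bond, and N8-N7 drops to a single bond. N3 now has three single bonds, to the methyl group, to C1 and to N2.

The geometries come from B3LYP-D3(BJ)/def2-SVP and stay the same at both levels; a reaction energy is the difference between the reactant and the product, each at its lowest located minimum; the comparison is of electronic energies in the gas phase. The reaction energy of this step is -18.1 kcal/mol at B3LYP-D3(BJ)/def2-SVP, -23.4 kcal/mol at ωB97M-V/def2-TZVP: the reaction energy shifts by -5.3 kcal/mol. Over 401 counted steps of this class, the median shift is -5.7 kcal/mol, with eight of ten between -6.2 kcal/mol and -5.1 kcal/mol; this step, one of those counted, lies inside that span. On a further step of the class, the class's rule gives its reaction energy at ωB97M-V/def2-TZVP as the one at B3LYP-D3(BJ)/def2-SVP less 5.7 kcal/mol, usually to within 0.6 kcal/mol, that span's farthest reach from its median; the margin tells how well the one level can stand in for the other in this class, not how accurate either is. On this step: -18.1 kcal/mol less 5.7 kcal/mol gives -23.8 kcal/mol; at ωB97M-V/def2-TZVP the calculation gives -23.4 kcal/mol; 0.4 kcal/mol apart, inside the margin.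

How often such an estimate holds was counted on some computed cases of the class; for further cases it may hold less often.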